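`c1(c(c(OC)cc2[c:5]1[c:9](-[c:7]1[c:6]([F:4])ccc(Cl)[cH:1]1)[n:8]c(=O)[nH]2)OC)[O:3]C`
`[c:14]1([F:16])cc(C(O)=O)c[cH:15][c:18]1-[c:10]1[n:13]n(c2[c:11]1c([F:12])ccc2)C(=O)c1c(C(F)(F)F)cccc1Cl`

A: The moving part is one single bond between two aromatic rings: C7-C9 in `c1(c(c(OC)cc2[c:5]1[c:9](-[c:7]1[c:6]([F:4])ccc(Cl)[cH:1]1)[n:8]c(=O)[nH]2)OC)[O:3]C`, compound P, and C10-C18 in `[c:14]1([F:16])cc(C(O)=O)c[cH:15][c:18]1-[c:10]1[n:13]n(c2[c:11]1c([F:12])ccc2)C(=O)c1c(C(F)(F)F)cccc1Cl`, compound Q.

B: Each shows a turn around the bond that joins two aromatic rings, by way of the flat form. What do the two axes have in common?

A: Each joins a benzene ring to a fused system of two rings that holds nitrogen. The difference lies in the partner ring. At C9 it is six-membered, with a methoxy group attached through O3 to the carbon beside C5. At C10 it is five-membered, with F12 on the carbon beside C11.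

B: Where do the figures come from?

A: The origin of both geometries and energies is a neural network potential, OrbMol v2.

B: Take compound P first. What flanks its bond?

A: Around C7-C9 of compound P, C1 bears a hydrogen, C6 bears a fluorine, N8 is bare and C5 belongs to a fused ring. C7-C9 of compound P reads 1.50 Å at the top, against 1.49 Å at the outset and 1.49 Å at the finish.

B: How does it cross?

A: At the top C6 of compound P faces N8 and C1 faces C5. The twist of one ring against the other of compound P goes from about 55° at the outset to 23° at the top and to about 60° at the finish. The torsion angle C6-C7-C9-C5 of compound P measures 150° at the top.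

B: What are the contacts along the way?

A: At the top, where C6 of compound P meets N8, F4···N8 is down to 2.53 Å. At the top, where C1 of compound P meets C5, H1···O3 is down to 1.91 Å. The angle C7-C9-C5 of compound P reads 125° at the top, against 123° at the outset and 122° at the finish.

B: And what does the climb cost?

A: Barriers start from the starting minimum, as gas-phase electronic energy. The computation finds a 17.2 kcal/mol barrier for compound P. A single starting conformer stands behind each barrier. The end minus the start of compound P comes to 0.9 kcal/mol, and the two count as level. The potential imitates ωB97M-V in def2-TZVPD.

B: Now the other one, with its carboxylic acid group on the benzene ring and its two adjacent ring nitrogens. What lies beside its bond?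

A: Next to the axis of compound Q, C14 bears a fluorine, C15 bears a hydrogen, C11 belongs to a fused ring and N13 is bare. C10-C18 of compound Q reads 1.48 Å at the top, against 1.47 Å at the outset and 1.47 Å at the finish.

B: How does this one cross?

A: At the top C11 of compound Q faces C15 and N13 faces C14. The angle between the two ring planes of compound Q is about 45° at the outset, 0° at the top and about 45° at the finish. The torsion angle C11-C10-C18-C14 of compound Q measures 180° at the top.

B: Which contacts appear there?

A: Where C11 of compound Q passes C15, F12···H15 closes to 1.97 Å at the top. Where N13 of compound Q passes C14, N13···F16 closes to 2.56 Å at the top. The angle C11-C10-C18 of compound Q is 129° at the outset, 132° at the top and 129° at the finish.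

B: What is the cost this time?

A: The same scale gives a barrier of 3.9 kcal/mol for compound Q. A single way over the top was computed per molecule, and more may exist. The end of compound Q lies at 0.2 kcal/mol against the start, which counts as level.

B: What separates the two figures?

A: From compound Q to compound P the barrier goes up by 13.3 kcal/mol.

B: What about the remote groups, such as the benzoyl group on the ring nitrogen of compound Q and the methoxy groups along the fused ring of compound P?

A: These molecules differ in more than the groups beside the axis.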